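Notes to self on one rearrangement, starting from what is drawn around the reacting atoms: `C[N:2](C)[CH2:4][C@@H:9](C)[O:7]O>>C[N:2](C)[C@@H:9](C)[CH2:4][O:7]O`. The steps of one class all share one pattern of changing bonds between the same elements; in this step a carbon-nitrogen bond forms, a carbon-oxygen bond forms, a carbon-nitrogen bond breaks and a carbon-oxygen bond breaks; the members are steps that start from one molecule, taken from two public data sets and computed anew. Membership goes by the changing bonds and by which of them share an atom, not by what else the molecule bears; the largest member has 9 non-hydrogen atoms.

The reactant is an open-chain molecule built on three carbons, with a tertiary amine and a hydroperoxide group. N2 is the amine nitrogen: it carries two methyl groups and is joined to C4, and it bears no hydrogen. C4 is a methylene carbon whose remaining neighbour is C9. C9 is a stereocentre holding one hydrogen, one methyl group and O7. O7 is the inner oxygen of the hydroperoxide group, and its other neighbour is the terminal oxygen with its hydrogen. Neither side of the drawing carries a formal charge.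

In this step C9-O7 breaks and C4-N2 breaks. C9-N2 forms and C4-O7 forms, in the same step. At the saddle point the reacting atoms N2, C4, C9 and O7 form a ring of four atoms. What is new in the product, `C[C@@H:9]([CH2:4][O:7]O)[N:2](C)C`, is the placing of the two groups: C9 now bears the dimethylamino group through N2, and C4, still a methylene carbon, bears the hydroperoxide group through O7.

In this class one molecule passes through the saddle point; its barriers here are measured from the minimum at the reactant end of the path, at B3LYP-D3(BJ)/def2-SVP, on that level's own geometries and harmonic frequencies, the gas ideal at 1 atm, 298.15 K. Three terms lead from the electronic barrier to the free energy of activation: zero-point energy, thermal enthalpy, and minus the temperature times the entropy, each as a change. This step's barrier is 79.3 kcal/mol in electronic energy and 76.4 kcal/mol in free energy: a correction of -2.9 kcal/mol. -0.6 kcal/mol is the entropy term by itself: translation and nearly all rotation of the single molecule carry through to the saddle point unchanged. The class is counted over 104 steps: their median correction is -4.1 kcal/mol, and four in five of them fall between -5.5 kcal/mol and -2.4 kcal/mol; the step told here lies inside that range. For a further step of the class: its electronic barrier less 4.1 kcal/mol, margin 1.7 kcal/mol: enough in at least four of five counted steps. Tried on this step: 79.3 kcal/mol with 4.1 kcal/mol taken off comes to 75.2 kcal/mol; the calculation gives 76.4 kcal/mol: 1.2 kcal/mol off, inside the margin.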